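Seeing the structures, the forecaster thought of an amino-substituted alkene carbon adding to a carboxyl carbon, with the hydroxyl group handed across in the same motion. The reactant is `C/[C:6](=[CH:3]\N)C[C:1](=O)[OH:9]` and the product is `C[C:6]1([CH:3](N)[OH:9])C[C:1]1=O`. Read off the drawings, C1-C6 forms and closes a three-membered ring that holds the ketone carbon. C1-O9 breaks, so the acid gives up its hydroxyl oxygen. C3-O9 forms, which puts that oxygen on the carbon that already carries the amino group. The four reacting atoms C1, C6, C3 and O9 make up a ring at the transition state.

The forecaster reasoned that the nitrogen lone pair would push electron density onto C6 and would steady positive charge on C3. It thought the hydroxyl oxygen should be a poor group to shift. The forecaster held that the four-centre arrangement and the small ring with its ketone carbon would both cost energy, and that the product should therefore lie well above the reactant. From this the forecaster concluded that the transition state would look like the product. It expected the carbon-oxygen bond at C1 to be stretched further than the new one at C3 was still open. The barrier was expected to be large, and the forecaster argued that lost conjugation of the carboxyl group would add to it.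

Now to the geometry of the saddle point. The calculation gives C1-C6 at 1.61 Å and C3-O9 at 1.90 Å and C1-O9 at 1.74 Å at the transition state. For scale, it gives C1-O9 at 1.35 Å at the reactant end of the path, and for the new bond to oxygen C3-O9 at 1.42 Å at the product end of the path. Of the two bonds to oxygen, C3-O9 at the transition state, 1.90 Å, is longer than C1-O9, 1.74 Å. The guess that C1-O9 would be stretched further than C3-O9 was still open does not hold.

How far has each bond come? A word on terms: by bond order is meant the Wiberg bond order in the IAO basis, by charge the IAO charge, at B3LYP-D3(BJ)/def2-SVP. By this count C1-C6 has made 74% of its change in bond order at the transition state, while C3-O9 has made 44% of its change in bond order and C1-O9 has made 54% of its change in bond order. The calculation also finds that on average the three forming and breaking bonds stand at 58% of their change in bond order. As for the course of the reaction, the path has a single stage, and along the path C1-C6 changes before C3-O9. The motion across the top has a single imaginary frequency of 524i cm-1.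

Then the energies, with the convention stated once: what follows is electronic energy at ωB97M-V/def2-TZVP on geometries from B3LYP-D3(BJ)/def2-SVP in the gas phase wherever nothing else is named, with each barrier counted from the minimum at the reactant end of the path. The calculation gives a barrier of 73.3 kcal/mol in electronic energy above the minimum at the reactant end of the path at ωB97M-V/def2-TZVP//B3LYP-D3(BJ)/def2-SVP in the gas phase. For the step as a whole it gives a reaction energy of 39.3 kcal/mol in electronic energy between the minima at the two ends of the path at ωB97M-V/def2-TZVP//B3LYP-D3(BJ)/def2-SVP in the gas phase.

That leaves the guesses, one by one. On the height of the climb, the blind forecast of 58.0 kcal/mol for the barrier in electronic energy above the minimum at the reactant end of the path at ωB97M-V/def2-TZVP//B3LYP-D3(BJ)/def2-SVP in the gas phase came out 15.3 kcal/mol too low. On where the saddle point sits along the way, the blind forecast that the transition state would be late does not hold: the saddle point is central. On the new bond to oxygen, the blind forecast of 1.95 Å for C3-O9 at the transition state came out 0.05 Å too long, which counts as a hit. On the bond that the acid gives up, the forecast of 2.05 Å for C1-O9 came out 0.31 Å too long.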